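On the left of `C1CC[S:3]C1.C[CH:1](C)[Cl:7]>>C[CH:1](C)[S+:3]1CCCC1.[Cl-:7]` stands a five-membered ring of four carbons and a sulfur. That sulfur, S3, has a methylene group on either side, and C1 of the other molecule carries two methyl groups, one hydrogen and the chlorine Cl7. Both molecules are drawn neutral. On the right, S3 bears a formal positive charge and three carbons, and Cl7 stands alone as chloride. S3-C1 forms and C1-Cl7 breaks.

As drawn, from left to right, this step is a bimolecular alkylation of a sulfide by an alkyl halide to a sulfonium salt.

How high should the climb be? The forecaster reasoned that the two methyl groups on C1 would obstruct the attack of sulfur from the side opposite the chlorine. It reasoned that these methyls would lend some relief to the positive charge developing on C1. The forecaster judged the sulfur soft and polarizable and a good match for a carbon-chlorine bond. It thought the sulfur only moderately basic. It judged chloride a reasonable leaving group. The forecaster concluded that the barrier would sit in the range of sulfide alkylations by secondary chlorides.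

And where should the step end? The forecaster reasoned that two neutral molecules would pass to a pair of ions. It argued that a strong carbon-chlorine bond would give way to a weaker carbon-sulfur bond. It expected the products to lie above the reactants.

What does the saddle point cost in the calculation? In what follows, barriers are counted from the separated molecules; unless something else is named they are given in electronic energy, in a conductor-like polarizable continuum model of acetonitrile, at ωB97M-V/def2-TZVP//B3LYP-D3(BJ)/ma-def2-SVP (with p functions on hydrogen); the geometries were optimised in that medium too. The calculation arrives at a barrier in electronic energy above the separated molecules at ωB97M-V/def2-TZVP//B3LYP-D3(BJ)/ma-def2-SVP (with p functions on hydrogen) in a conductor-like polarizable continuum model of acetonitrile that comes to 22.6 kcal/mol. The blind forecast of 29.0 kcal/mol for the barrier in electronic energy above the separated molecules at ωB97M-V/def2-TZVP//B3LYP-D3(BJ)/ma-def2-SVP (with p functions on hydrogen) in a conductor-like polarizable continuum model of acetonitrile lies 6.4 kcal/mol over the calculated value.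

That figure holds the bare electronic energy alone, so the next question is what the vibrations contribute. Their zero-point share leads to a barrier in electronic energy with zero-point energy above the separated molecules at ωB97M-V/def2-TZVP//B3LYP-D3(BJ)/ma-def2-SVP (with p functions on hydrogen) in a conductor-like polarizable continuum model of acetonitrile that comes to 22.1 kcal/mol. The thermal terms then bring a barrier in enthalpy above the separated molecules at ωB97M-V/def2-TZVP//B3LYP-D3(BJ)/ma-def2-SVP (with p functions on hydrogen) in a conductor-like polarizable continuum model of acetonitrile that comes to 22.7 kcal/mol. The entropy comes in next, and with it the calculation reaches a barrier in free energy (harmonic, 1 atm) above the separated molecules at ωB97M-V/def2-TZVP//B3LYP-D3(BJ)/ma-def2-SVP (with p functions on hydrogen) in a conductor-like polarizable continuum model of acetonitrile that comes to 31.9 kcal/mol.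

How are the softest vibrations to be handled? The treatment of low modes after Grimme gives each vibration an entropy between that of a harmonic oscillator and that of a free rotor, closer to the rotor the softer the vibration, while zero-point energy and enthalpy stay harmonic. This treatment brings a barrier in free energy (low modes after Grimme, 1 atm) above the separated molecules at ωB97M-V/def2-TZVP//B3LYP-D3(BJ)/ma-def2-SVP (with p functions on hydrogen) in a conductor-like polarizable continuum model of acetonitrile that comes to 33.2 kcal/mol.

The standard state is the remaining choice among the kinds of energy. With the harmonic entropy, the new standard state brings a barrier in free energy (harmonic, 1 M) above the separated molecules at ωB97M-V/def2-TZVP//B3LYP-D3(BJ)/ma-def2-SVP (with p functions on hydrogen) in a conductor-like polarizable continuum model of acetonitrile that comes to 30.0 kcal/mol. With the low modes treated as just described, it brings a barrier in free energy (low modes after Grimme, 1 M) above the separated molecules at ωB97M-V/def2-TZVP//B3LYP-D3(BJ)/ma-def2-SVP (with p functions on hydrogen) in a conductor-like polarizable continuum model of acetonitrile that comes to 31.3 kcal/mol.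

From where is the climb counted? The calculation has a barrier in electronic energy above the complex of the two partners at ωB97M-V/def2-TZVP//B3LYP-D3(BJ)/ma-def2-SVP (with p functions on hydrogen) in a conductor-like polarizable continuum model of acetonitrile that comes to 25.6 kcal/mol. Among the free energies, the same start gives a barrier in free energy (low modes after Grimme, 1 atm) above the complex of the two partners at ωB97M-V/def2-TZVP//B3LYP-D3(BJ)/ma-def2-SVP (with p functions on hydrogen) in a conductor-like polarizable continuum model of acetonitrile that comes to 24.8 kcal/mol. Counted from the complex of the two partners the barrier in electronic energy at B3LYP-D3(BJ)/ma-def2-SVP (with p functions on hydrogen) in a conductor-like polarizable continuum model of acetonitrile is 4.1 kcal/mol higher than counted from the separated molecules. One caution: in a basis of this size each partner borrows the other's basis functions once the two are close, which lowers the complex and the transition state by a few kcal/mol against the separated molecules (basis-set superposition).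

Where does the step lead? The path ends with a reaction energy of -4.4 kcal/mol in electronic energy between the minima at the two ends of the path at ωB97M-V/def2-TZVP//B3LYP-D3(BJ)/ma-def2-SVP (with p functions on hydrogen) in a conductor-like polarizable continuum model of acetonitrile. Beside it stands a reaction energy of -8.2 kcal/mol in electronic energy between the minima at the two ends of the path at B3LYP-D3(BJ)/ma-def2-SVP (with p functions on hydrogen) in a conductor-like polarizable continuum model of acetonitrile. The calculation also has a reaction energy of -0.4 kcal/mol in electronic energy between the separate, relaxed molecules of the two sides at ωB97M-V/def2-TZVP//B3LYP-D3(BJ)/ma-def2-SVP (with p functions on hydrogen) in a conductor-like polarizable continuum model of acetonitrile. The blind forecast of 6.0 kcal/mol for the reaction energy in electronic energy between the separate, relaxed molecules of the two sides at ωB97M-V/def2-TZVP//B3LYP-D3(BJ)/ma-def2-SVP (with p functions on hydrogen) in a conductor-like polarizable continuum model of acetonitrile lies 6.4 kcal/mol over the calculated value.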